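Every reacting atom of `CC(=O)[N-:5]/[N+:9](C)=[N:4]/C(F)F.CC(=O)[C:1]#[CH:6]>>CC(=O)[N:5]1[N:9](C)[N:4](C(F)F)[C:1](C(C)=O)=[CH:6]1` has its neighbours in plain view. In `CC(=O)[N-:5]/[N+:9](C)=[N:4]/C(F)F`, N5 carries an acetyl group and the formal negative charge, N9 carries a methyl group and the formal positive charge, and N4 carries a difluoromethyl group. In `CC(=O)[C:1]#[CH:6]`, C1 bears an acetyl group, and C6 is the terminal carbon with its hydrogen. Two bonds form, N4-C1 and N5-C6. The drawn product `CC(=O)[C:1]1=[CH:6][N:5](C(C)=O)[N:9](C)[N:4]1C(F)F` has a ring of five atoms, three of them adjacent nitrogens, with a double bond between C1 and C6.

As drawn, from left to right, this step is a 1,3-dipolar cycloaddition of an azimine to an alkyne.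

The forecaster reasoned that the negative end N5 would attack the electrophilic C6, and that the difluoromethyl-bearing N4 would bond to C1. The acetyl group on N5 should dampen the nucleophilicity of the dipole. A weak central nitrogen-nitrogen linkage should ease the climb, while bending the dipole and contact between the acetyl groups should add to it, though here the forecaster mistook the acetyl groups for neighbours: the one on C1 ends up next to the difluoromethyl group instead. The forecaster reasoned that two sigma bonds replacing weaker pi bonds would carry the step downhill, and that the high-energy dipole would add to the gain. It thought that repulsion among the adjacent nitrogen lone pairs would trim that gain, and that conjugation of the ring double bond with the ketone would help.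

How high the climb is and how far the step falls are questions for the calculation. Barriers are counted from the separated molecules; unless something else is named they are given in electronic energy, in the gas phase, at ωB97M-V/def2-TZVP//B3LYP-D3(BJ)/def2-SVP. The calculation gives this step a 10.2 kcal/mol barrier in electronic energy above the separated molecules at ωB97M-V/def2-TZVP//B3LYP-D3(BJ)/def2-SVP in the gas phase. The blind forecast of 17.0 kcal/mol for the barrier in electronic energy above the separated molecules at ωB97M-V/def2-TZVP//B3LYP-D3(BJ)/def2-SVP in the gas phase came out 6.8 kcal/mol too high.

The count has a second origin. The same saddle point then carries a 16.2 kcal/mol barrier in electronic energy above the complex of the two partners at ωB97M-V/def2-TZVP//B3LYP-D3(BJ)/def2-SVP in the gas phase. The gap between the two origins is a quantity of its own. Counted from the complex of the two partners the barrier in electronic energy at B3LYP-D3(BJ)/def2-SVP in the gas phase is 9.6 kcal/mol higher than counted from the separated molecules. The depth of the complex is no sharp number here: in a double-zeta basis close partners borrow each other's basis functions, and that lowers both the complex and the transition state by a few kcal/mol against the separated molecules.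

The next question concerns the method applied to fixed structures. Keeping the structures of the saddle point and of the minima on both sides as B3LYP-D3(BJ)/def2-SVP gave them, the barrier in electronic energy above the separated molecules in the gas phase is 2.9 kcal/mol at B3LYP-D3(BJ)/def2-SVP, 2.9 kcal/mol at B3LYP-D3(BJ)/6-31G(d), 8.3 kcal/mol at B3LYP-D3(BJ)/def2-TZVP, 6.4 kcal/mol at PBE0-D3(BJ)/def2-TZVP and 10.2 kcal/mol at ωB97M-V/def2-TZVP. Each entry can be set against the one that produced the geometries. First, in electronic energy in the gas phase, the change from B3LYP-D3(BJ)/def2-SVP to B3LYP-D3(BJ)/6-31G(d)//B3LYP-D3(BJ)/def2-SVP moves the barrier, counted from the separated molecules, by 0.0 kcal/mol, which counts as about the same. Next, in electronic energy in the gas phase, the change from B3LYP-D3(BJ)/def2-SVP to B3LYP-D3(BJ)/def2-TZVP//B3LYP-D3(BJ)/def2-SVP raises the barrier, counted from the separated molecules, by 5.4 kcal/mol. Then, in electronic energy in the gas phase, the change from B3LYP-D3(BJ)/def2-SVP to PBE0-D3(BJ)/def2-TZVP//B3LYP-D3(BJ)/def2-SVP raises the barrier, counted from the separated molecules, by 3.5 kcal/mol.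

Solvent models come last. Going from the gas phase to a conductor-like polarizable continuum model of acetonitrile at B3LYP-D3(BJ)/def2-SVP, in electronic energy, raises the barrier, counted from the separated molecules, by 1.6 kcal/mol, and going from the gas phase to the SMD (solvation model based on density) continuum model of acetonitrile at B3LYP-D3(BJ)/def2-SVP, in electronic energy, moves the barrier, counted from the separated molecules, by 0.8 kcal/mol, which counts as about the same. Likewise, going from the gas phase to a conductor-like polarizable continuum model of toluene at B3LYP-D3(BJ)/def2-SVP, in electronic energy, moves the barrier, counted from the separated molecules, by 1.0 kcal/mol, which counts as about the same, and going from the gas phase to the SMD (solvation model based on density) continuum model of toluene at B3LYP-D3(BJ)/def2-SVP, in electronic energy, moves the barrier, counted from the separated molecules, by 0.2 kcal/mol, which counts as about the same.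

The ring closure leads on to the product. The step ends with a reaction energy in electronic energy between the minima at the two ends of the path at ωB97M-V/def2-TZVP//B3LYP-D3(BJ)/def2-SVP in the gas phase that comes to -65.8 kcal/mol. It also shows a reaction energy in electronic energy between the minima at the two ends of the path at B3LYP-D3(BJ)/def2-SVP in the gas phase that comes to -64.3 kcal/mol. The two sides show a reaction energy in electronic energy between the separate, relaxed molecules of the two sides at ωB97M-V/def2-TZVP//B3LYP-D3(BJ)/def2-SVP in the gas phase that comes to -73.8 kcal/mol. The blind forecast of -52.0 kcal/mol for the reaction energy in electronic energy between the separate, relaxed molecules of the two sides at ωB97M-V/def2-TZVP//B3LYP-D3(BJ)/def2-SVP in the gas phase came out 21.8 kcal/mol too high.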